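A careful reader starts with what the drawing settles. `C[C@:8]1(c2cccc([N+](=O)[O-])c2)[CH2:5][C:3](=O)[O:2]1` is a four-membered ring of O2, C3, C5 and C8. C3 carries the carbonyl oxygen, C5 is a methylene, and C8 carries a methyl group and a phenyl ring with a nitro group in the meta position. The step takes this ring apart into `C[C:8](=[O:2])c1cccc([N+](=O)[O-])c1` and `[CH2:5]=[C:3]=O`. C5-C8 breaks and O2-C3 breaks. C5-C3 rises to a double bond, and C8-O2 rises to a double bond.

What has to be known before any energy can be trusted as a figure? At the very least, the level behind it. The saddle point and the minima on both sides were optimised at B3LYP-D3(BJ)/def2-SVP, and every other level here is a single point on those geometries. So two questions stay open. How high is the barrier at the geometry's own level, and how far does the figure differ at the others?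

The level is B3LYP-D3(BJ)/def2-SVP in the gas phase and the energies are given in electronic energy, unless something else is named; a barrier is counted from the reactant at its lowest located minimum. The calculation puts the step at a barrier of 47.7 kcal/mol in electronic energy above the reactant at its lowest located minimum at B3LYP-D3(BJ)/def2-SVP in the gas phase. Beside that barrier stands a 25.6 kcal/mol reaction energy in electronic energy between the separate, relaxed molecules of the two sides at B3LYP-D3(BJ)/def2-SVP in the gas phase.

What happens if only the basis set changes? The single point at the next level yields a barrier of 47.9 kcal/mol in electronic energy above the reactant at its lowest located minimum at B3LYP-D3(BJ)/6-31G(d)//B3LYP-D3(BJ)/def2-SVP in the gas phase. With it comes a 26.9 kcal/mol reaction energy in electronic energy between the separate, relaxed molecules of the two sides at B3LYP-D3(BJ)/6-31G(d)//B3LYP-D3(BJ)/def2-SVP in the gas phase. How large is the shift? In electronic energy in the gas phase, the change from B3LYP-D3(BJ)/def2-SVP to B3LYP-D3(BJ)/6-31G(d)//B3LYP-D3(BJ)/def2-SVP moves the barrier, counted from the reactant at its lowest located minimum, by 0.2 kcal/mol, which counts as about the same.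

The next level keeps that basis set and leaves out the dispersion term. What stands there? The computed figure is a barrier of 48.8 kcal/mol in electronic energy above the reactant at its lowest located minimum at B3LYP/6-31G(d)//B3LYP-D3(BJ)/def2-SVP in the gas phase, and the two sides are separated by a 21.7 kcal/mol reaction energy in electronic energy between the separate, relaxed molecules of the two sides at B3LYP/6-31G(d)//B3LYP-D3(BJ)/def2-SVP in the gas phase. The shift needs stating too: in electronic energy in the gas phase, the change from B3LYP-D3(BJ)/def2-SVP to B3LYP/6-31G(d)//B3LYP-D3(BJ)/def2-SVP raises the barrier, counted from the reactant at its lowest located minimum, by 1.1 kcal/mol.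

Two levels remain, and each changes functional and basis set at once. What does M06-2X/def2-TZVP make of this saddle point? It returns a barrier of 53.1 kcal/mol in electronic energy above the reactant at its lowest located minimum at M06-2X/def2-TZVP//B3LYP-D3(BJ)/def2-SVP in the gas phase. Its figure for the whole reaction is a 25.1 kcal/mol reaction energy in electronic energy between the separate, relaxed molecules of the two sides at M06-2X/def2-TZVP//B3LYP-D3(BJ)/def2-SVP in the gas phase. And the shift? In electronic energy in the gas phase, the change from B3LYP-D3(BJ)/def2-SVP to M06-2X/def2-TZVP//B3LYP-D3(BJ)/def2-SVP raises the barrier, counted from the reactant at its lowest located minimum, by 5.4 kcal/mol.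

The last question goes to the remaining level. Here the step stands at a barrier of 54.4 kcal/mol in electronic energy above the reactant at its lowest located minimum at ωB97M-V/def2-TZVP//B3LYP-D3(BJ)/def2-SVP in the gas phase. The reaction as a whole comes out as a 26.8 kcal/mol reaction energy in electronic energy between the separate, relaxed molecules of the two sides at ωB97M-V/def2-TZVP//B3LYP-D3(BJ)/def2-SVP in the gas phase. What remains is this level's shift: in electronic energy in the gas phase, the change from B3LYP-D3(BJ)/def2-SVP to ωB97M-V/def2-TZVP//B3LYP-D3(BJ)/def2-SVP raises the barrier, counted from the reactant at its lowest located minimum, by 6.7 kcal/mol.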